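I start with what is drawn. The parent step is `[CH2:3]=[N+:7]=[N-:1].C1CC1[C:4]#[CH:8]>>C1CC1[C:4]1=[CH:8][N:1]=[N:7][CH2:3]1`. C3 of the diazo partner bonds to C4, the alkyne carbon that carries the cyclopropyl ring. N1 bonds to C8, the alkyne carbon that carries a hydrogen. Two bonds form and a ring of five atoms closes. C4-C8 is a triple bond in the alkyne and a double bond in the ring, and C3-N7 drops from a double to a single bond. The second reaction uses `CN(C)C(=O)[CH:3]=[N+:7]=[N-:1]` in place of `[CH2:3]=[N+:7]=[N-:1]`. The alkyne stays the same, `C1CC1[C:4]#[CH:8]`. In the parent, C3 carries two hydrogens. In the second member, one of them is replaced by a dimethylcarbamoyl group. The group sits directly on C3, an atom that forms a new bond. I commit to one question: what does that group do to the barrier?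

The forecaster reasoned that the diazo compound would give electron density from its carbon end to the alkyne. It argued that anything making the dipole a poorer donor should raise the barrier. The forecaster expected the amide carbonyl to pull density away from C3. It reasoned that this conjugation would have to be given up as C3 goes tetrahedral. The parent should have no such conjugation to lose. The forecaster concluded that the hydrogen member would have the lower barrier, and it also judged how wide the gap would be.

Energies next: energies are given in electronic energy at ωB97M-V/def2-TZVP//B3LYP-D3(BJ)/def2-SVP in the gas phase and a barrier is counted from the separated molecules, unless something else is named. The blind forecast that the hydrogen member would have the lower barrier holds: the barrier in electronic energy above the separated molecules at ωB97M-V/def2-TZVP//B3LYP-D3(BJ)/def2-SVP in the gas phase for the hydrogen member, 18.2 kcal/mol, is lower than that for the dimethylcarbamoyl member, 20.5 kcal/mol. On the size of the gap, the blind forecast of 3.5 kcal/mol for the gap by which the hydrogen member would lie below the other, both barriers taken in electronic energy above the separated molecules at ωB97M-V/def2-TZVP//B3LYP-D3(BJ)/def2-SVP in the gas phase, came out 1.2 kcal/mol too large, which counts as a hit. In the calculation, the barrier in electronic energy above the separated molecules at ωB97M-V/def2-TZVP//B3LYP-D3(BJ)/def2-SVP in the gas phase of the dimethylcarbamoyl member lies 2.3 kcal/mol above that of the hydrogen member. The method used for the geometries gives a second pair of barriers: the barrier in electronic energy above the separated molecules at B3LYP-D3(BJ)/def2-SVP in the gas phase for the hydrogen member, 15.1 kcal/mol, and that for the dimethylcarbamoyl member, 15.5 kcal/mol, are about the same.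

Now I look at each transition state. In the dimethylcarbamoyl member, the carbonyl group on C3 stands s-trans. The bond to ask about is C3-C4, on the atom that carries the new group. The hydrogen member shows 2.24 Å for C3-C4 and 2.33 Å for N1-C8 at the transition state of the hydrogen member. The dimethylcarbamoyl member shows 2.22 Å for C3-C4 and 2.27 Å for N1-C8 at the transition state of the dimethylcarbamoyl member.

I also want to know how far the bonds have come, and here bond orders are Wiberg bond orders in the IAO basis, at B3LYP-D3(BJ)/def2-SVP. The two members are about the same in the C3-C4 distance, the mean share of their change in bond order that the two forming bonds have made and the synchronicity, all at the transition state. The transition state is early in both members.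

Now I take N1-C8 on its own. N1-C8 at the transition state of the hydrogen member, 2.33 Å, is longer than that bond at the transition state of the dimethylcarbamoyl member, 2.27 Å.

Where does the step end? The reaction energy in electronic energy between the separate, relaxed molecules of the two sides at ωB97M-V/def2-TZVP//B3LYP-D3(BJ)/def2-SVP in the gas phase for the hydrogen member, -55.9 kcal/mol, is lower than that for the dimethylcarbamoyl member, -50.5 kcal/mol.

Does the N1-C8 distance at the transition state go along with the barrier here?

In this pair the lower barrier in electronic energy above the separated molecules at ωB97M-V/def2-TZVP//B3LYP-D3(BJ)/def2-SVP in the gas phase goes with the longer N1-C8 distance at the transition state.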